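How high is the barrier when this diazo compound adds to the alkene, and how much does that number depend on the level of theory?

Two new bonds have to be made in `COC(=O)[C:8](C(C)=O)=[N+:5]=[N-:3].C/[CH:6]=[CH:7]\CC#N>>COC(=O)[C@:8]1(C(C)=O)[N:5]=[N:3][C@@H:6](C)[C@H:7]1CC#N`: C8-C7 and N3-C6. In the drawing, C8-N5 drops to a single bond and C7-C6 drops to a single bond. C8 carries the ester group and the acetyl group, C6 carries a methyl group, and C7 carries a cyanomethyl group. The drawn product contains a ring of five atoms: C8, N5, N3, C6 and C7.

As drawn, from left to right, this step is a 1,3-dipolar cycloaddition of a diazo compound to an alkene.

Now for the calculation. The saddle point and the minima on both sides were optimised at B3LYP-D3(BJ)/def2-SVP, and every other level is a single point on those geometries. At the saddle point, the reacting atoms form a ring of five atoms. How high is the barrier at each level? And how far does each value lie from the one at the geometry's own level?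

Unless something else is named, barriers are counted from the separated molecules and given in electronic energy, in the gas phase, at B3LYP-D3(BJ)/def2-SVP. Begin with the geometry's own level, which yields a barrier that comes to 18.5 kcal/mol above the separated molecules, in electronic energy at B3LYP-D3(BJ)/def2-SVP in the gas phase. The first single point returns a barrier that comes to 29.8 kcal/mol above the separated molecules, in electronic energy at B3LYP/def2-SVP//B3LYP-D3(BJ)/def2-SVP in the gas phase. With another basis set, the calculation has a barrier that comes to 28.3 kcal/mol above the separated molecules, in electronic energy at B3LYP/6-31G(d)//B3LYP-D3(BJ)/def2-SVP in the gas phase. Next in line stands a barrier that comes to 17.9 kcal/mol above the separated molecules, in electronic energy at PBE0-D3(BJ)/def2-SVP//B3LYP-D3(BJ)/def2-SVP in the gas phase. The single point after that returns a barrier that comes to 21.2 kcal/mol above the separated molecules, in electronic energy at PBE0-D3(BJ)/def2-TZVP//B3LYP-D3(BJ)/def2-SVP in the gas phase. The final level yields a barrier that comes to 26.3 kcal/mol above the separated molecules, in electronic energy at ωB97X-D/def2-TZVP//B3LYP-D3(BJ)/def2-SVP in the gas phase.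

What about the two ends of the path? The geometry's own level yields a reaction energy that comes to -22.2 kcal/mol between the separate, relaxed molecules of the two sides, in electronic energy at B3LYP-D3(BJ)/def2-SVP in the gas phase. The first single point returns a reaction energy that comes to -10.1 kcal/mol between the separate, relaxed molecules of the two sides, in electronic energy at B3LYP/def2-SVP//B3LYP-D3(BJ)/def2-SVP in the gas phase. With another basis set, the calculation has a reaction energy that comes to -12.5 kcal/mol between the separate, relaxed molecules of the two sides, in electronic energy at B3LYP/6-31G(d)//B3LYP-D3(BJ)/def2-SVP in the gas phase. Next in line stands a reaction energy that comes to -29.5 kcal/mol between the separate, relaxed molecules of the two sides, in electronic energy at PBE0-D3(BJ)/def2-SVP//B3LYP-D3(BJ)/def2-SVP in the gas phase. The single point after that returns a reaction energy that comes to -24.3 kcal/mol between the separate, relaxed molecules of the two sides, in electronic energy at PBE0-D3(BJ)/def2-TZVP//B3LYP-D3(BJ)/def2-SVP in the gas phase. The final level yields a reaction energy that comes to -22.5 kcal/mol between the separate, relaxed molecules of the two sides, in electronic energy at ωB97X-D/def2-TZVP//B3LYP-D3(BJ)/def2-SVP in the gas phase.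

That leaves your second question, taken in the same order of levels. To begin, in electronic energy in the gas phase, the change from B3LYP-D3(BJ)/def2-SVP to B3LYP/def2-SVP//B3LYP-D3(BJ)/def2-SVP raises the barrier, counted from the separated molecules, by 11.3 kcal/mol. Next, in electronic energy in the gas phase, the change from B3LYP-D3(BJ)/def2-SVP to B3LYP/6-31G(d)//B3LYP-D3(BJ)/def2-SVP raises the barrier, counted from the separated molecules, by 9.8 kcal/mol. For the third single point, in electronic energy in the gas phase, the change from B3LYP-D3(BJ)/def2-SVP to PBE0-D3(BJ)/def2-SVP//B3LYP-D3(BJ)/def2-SVP moves the barrier, counted from the separated molecules, by 0.6 kcal/mol: the two values count as about the same. For the fourth, in electronic energy in the gas phase, the change from B3LYP-D3(BJ)/def2-SVP to PBE0-D3(BJ)/def2-TZVP//B3LYP-D3(BJ)/def2-SVP raises the barrier, counted from the separated molecules, by 2.7 kcal/mol. Finally, in electronic energy in the gas phase, the change from B3LYP-D3(BJ)/def2-SVP to ωB97X-D/def2-TZVP//B3LYP-D3(BJ)/def2-SVP raises the barrier, counted from the separated molecules, by 7.8 kcal/mol.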